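Student: For the step `NC(=O)[c:2]1nc[cH:9][n:5][n:4]1.CC(C)[C:8]#[CH:1]>>CC(C)[c:8]1[cH:9]cn[c:2](C(N)=O)[cH:1]1.[N:5]#[N:4]`, how high is the barrier, and how far does that number differ from one level of theory to another?

Tutor: Begin with the bonds. C2-C1 and C9-C8 are the two new bonds, and C2-N4 and N5-C9 are the two that break. C1 and C8 are the alkyne carbons of `[CH:1]#[C:8]C(C)C`, while C2 and C9 stand opposite each other in the six-membered ring of `NC(=O)[c:2]1nc[cH:9][n:5][n:4]1`. N4 and N5 are bonded to each other and leave as `N#N`. What remains is the new six-membered ring of `CC(C)[c:8]1[cH:9]cn[c:2](C(N)=O)[cH:1]1`, with the amide group on C2 and the isopropyl group on C8.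

The step drawn here, read from left to right, is a Diels-Alder reaction of a triazine or pyridazine with an alkyne in which dinitrogen leaves in the same kinetic step. From the saddle point the path followed at this level leads down to the aromatic ring and dinitrogen and passes the bicyclic adduct's geometry without stopping at a minimum.

The saddle point and the minima on both sides were optimised at B3LYP-D3(BJ)/def2-SVP, and each further level here is a single point on those geometries. Three questions are open. How high does the saddle point stand? What energy separates the two sides? What becomes of each number at another level?

Unless the sentence names something else, read every energy as electronic energy at B3LYP-D3(BJ)/def2-SVP in the gas phase and every barrier as measured from the separated molecules. The step has a barrier that comes to 17.8 kcal/mol above the separated molecules, in electronic energy at B3LYP-D3(BJ)/def2-SVP in the gas phase. For its two sides, the calculation finds a -105.0 kcal/mol reaction energy between the separate, relaxed molecules of the two sides, in electronic energy at B3LYP-D3(BJ)/def2-SVP in the gas phase.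

Now take the first of the other levels. The step then has a barrier that comes to 27.6 kcal/mol above the separated molecules, in electronic energy at B3LYP/def2-SVP//B3LYP-D3(BJ)/def2-SVP in the gas phase. At B3LYP-D3(BJ)/def2-SVP, in electronic energy, the D3(BJ) dispersion term lowers the barrier, counted from the separated molecules, by 9.8 kcal/mol. The two sides now show a -101.0 kcal/mol reaction energy between the separate, relaxed molecules of the two sides, in electronic energy at B3LYP/def2-SVP//B3LYP-D3(BJ)/def2-SVP in the gas phase.

Next comes a further level. This level brings a new entry for the saddle point: a barrier that comes to 20.6 kcal/mol above the separated molecules, in electronic energy at B3LYP-D3(BJ)/def2-TZVP//B3LYP-D3(BJ)/def2-SVP in the gas phase. Put against the geometry's own level, going from B3LYP-D3(BJ)/def2-SVP to B3LYP-D3(BJ)/def2-TZVP//B3LYP-D3(BJ)/def2-SVP, in electronic energy in the gas phase, raises the barrier, counted from the separated molecules, by 2.8 kcal/mol. Beside that barrier stands a -104.2 kcal/mol reaction energy between the separate, relaxed molecules of the two sides, in electronic energy at B3LYP-D3(BJ)/def2-TZVP//B3LYP-D3(BJ)/def2-SVP in the gas phase.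

Last comes the other functional on that same basis set. Here the step has a barrier that comes to 16.8 kcal/mol above the separated molecules, in electronic energy at PBE0-D3(BJ)/def2-TZVP//B3LYP-D3(BJ)/def2-SVP in the gas phase. Its two sides show a -105.1 kcal/mol reaction energy between the separate, relaxed molecules of the two sides, in electronic energy at PBE0-D3(BJ)/def2-TZVP//B3LYP-D3(BJ)/def2-SVP in the gas phase. Put once more against the geometry's own level, going from B3LYP-D3(BJ)/def2-SVP to PBE0-D3(BJ)/def2-TZVP//B3LYP-D3(BJ)/def2-SVP, in electronic energy in the gas phase, moves the barrier, counted from the separated molecules, by 1.0 kcal/mol: the two values count as about the same.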